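Notes to self on one cycloaddition, read from the drawings before any energies. The diene is `C=C/C=C/C(F)(F)F`, with labels `FC(F)(F)/[CH:3]=[CH:8]/[CH:4]=[CH2:7]`. C3 carries the trifluoromethyl group, C7 is the bare methylene end, and C8 and C4 are the two inner carbons. The other molecule is the aldehyde `O=CC1CC1`, with labels `C1CC1[CH:9]=[O:6]`. Its carbonyl carbon C9 carries the cyclopropyl ring, and O6 is the carbonyl oxygen.

The product is `FC(F)(F)[C@@H:3]1[CH:8]=[CH:4][CH2:7][O:6][C@@H:9]1C1CC1`. Comparing the two sides, two new bonds appear: C3-C9 forms and C7-O6 forms. The substituted diene end C3 is joined to the substituted carbonyl carbon C9, and the methylene end C7 is joined to O6. Inside the old diene, C3-C8 drops to a single bond, C4-C7 drops to a single bond, and C8-C4 rises to a double bond. The carbonyl bond C9-O6 drops to a single bond. In the product the trifluoromethyl group and the cyclopropyl ring stand on neighbouring ring carbons. At the saddle point the reacting atoms form a ring of six atoms, and the approach is endo.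

Point to remember about the bookkeeping: saddle point and minima were optimised once, and every further level is a single point on those structures. Convention for what comes next: the level is B3LYP-D3(BJ)/def2-SVP in the gas phase and the energies are given in electronic energy, unless something else is named; a barrier is counted from the separated molecules.

Questions to keep open. How high is the barrier at the geometry's own level? What do the other three levels give on the same structures? By how much does each of them differ from the geometry's own level?

For the barriers, keeping the structures of the saddle point and of the minima on both sides as B3LYP-D3(BJ)/def2-SVP gave them, the barrier in electronic energy above the separated molecules in the gas phase is 21.7 kcal/mol at B3LYP-D3(BJ)/def2-SVP, 30.5 kcal/mol at B3LYP/6-31G(d), 30.8 kcal/mol at B3LYP/def2-SVP and 26.0 kcal/mol at M06-2X/6-311+G(d,p).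

Now the reaction energies, in the same order of levels. The geometry's own level has a -23.2 kcal/mol reaction energy in electronic energy between the separate, relaxed molecules of the two sides at B3LYP-D3(BJ)/def2-SVP in the gas phase. Next comes a -13.9 kcal/mol reaction energy in electronic energy between the separate, relaxed molecules of the two sides at B3LYP/6-31G(d)//B3LYP-D3(BJ)/def2-SVP in the gas phase. Then there is a -14.5 kcal/mol reaction energy in electronic energy between the separate, relaxed molecules of the two sides at B3LYP/def2-SVP//B3LYP-D3(BJ)/def2-SVP in the gas phase. The fourth value is a -25.5 kcal/mol reaction energy in electronic energy between the separate, relaxed molecules of the two sides at M06-2X/6-311+G(d,p)//B3LYP-D3(BJ)/def2-SVP in the gas phase.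

Now the shifts of the barrier. Set against B3LYP-D3(BJ)/def2-SVP, B3LYP/6-31G(d)//B3LYP-D3(BJ)/def2-SVP raises the barrier, counted from the separated molecules, by 8.8 kcal/mol, both in electronic energy in the gas phase. Set against B3LYP-D3(BJ)/def2-SVP, M06-2X/6-311+G(d,p)//B3LYP-D3(BJ)/def2-SVP raises the barrier, counted from the separated molecules, by 4.3 kcal/mol, both in electronic energy in the gas phase. What does the dispersion term alone do to this barrier? In the calculation, at B3LYP-D3(BJ)/def2-SVP, in electronic energy, the D3(BJ) dispersion term lowers the barrier, counted from the separated molecules, by 9.1 kcal/mol.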